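What can be read off the drawing alone? In the reactant `CCC[C:2](/[CH:1]=[CH:5]\[CH:8]=[CH2:7])=[O:3]` a propyl group sits on the carbonyl carbon C2, and C2 bears the oxygen O3. From C2 an unbroken chain runs through C1, C5 and C8 to the methylene end C7, which carries nothing but hydrogen. The double bond in the middle of the chain is drawn cis, so C2 and C8 stand on the same side of it. The product `CCC[C:2]1=[CH:1][CH:5]=[CH:8][CH2:7][O:3]1` is a six-membered ring with one oxygen in it, and the propyl group is still on C2.

Which bonds have to change? C7-O3 forms, and it is the only new bond; nothing breaks outright. C2-O3 drops to a single bond, and so do C5-C1 and C7-C8. C1-C2 rises to a double bond, and C8-C5 likewise.

What would somebody say who had only these drawings? The forecaster reasoned that the shift of all the double bonds in a single motion should give one saddle point. It thought that the carbonyl group separates too little charge to support a path in two stages, and that the propyl group would stay inert. The forecaster argued that a carbon-oxygen single bond would be bought at the price of a strong carbonyl double bond, so the two ends of the path were expected to lie close in energy. The forecaster concluded that the barrier should be of middling height, and that the transition state would be central.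

Before any figure can be trusted, one has to know what it counts. Here energies are given in electronic energy at B3LYP-D3(BJ)/def2-SVP in the gas phase, unless something else is named, and a barrier is counted from the minimum at the reactant end of the path. A second convention is needed as well: the bond orders are of Wiberg's kind, in the IAO basis.

The thing to watch is the gap between the methylene end and the oxygen. How does it stand on the way up? In the calculation, at 26% of the stretch of the path in which the bonds change the electronic energy at B3LYP-D3(BJ)/def2-SVP in the gas phase is 15.9 kcal/mol above the minimum at the reactant end of the path, with C7-O3 at 2.13 Å (bond order 0.21). Where on this stretch is the top? The computed path answers that the transition state comes at 44% of the stretch of the path in which the bonds change. What does the same gap look like just beyond it? There, at 50% of the stretch of the path in which the bonds change the electronic energy at B3LYP-D3(BJ)/def2-SVP in the gas phase is 17.2 kcal/mol above the minimum at the reactant end of the path, with C7-O3 at 1.92 Å (bond order 0.46).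

How high is the climb, then? The path's own level gives a barrier of 17.4 kcal/mol in electronic energy above the minimum at the reactant end of the path at B3LYP-D3(BJ)/def2-SVP in the gas phase. Does that figure depend on the method? A single-point check returns a barrier of 17.4 kcal/mol in electronic energy above the minimum at the reactant end of the path at ωB97M-V/def2-TZVP//B3LYP-D3(BJ)/def2-SVP in the gas phase.

Now the reckoning. On the height, the blind forecast of 23.0 kcal/mol for the barrier in electronic energy above the minimum at the reactant end of the path at B3LYP-D3(BJ)/def2-SVP in the gas phase was 5.6 kcal/mol too high. The blind forecast that the transition state would be central does not hold: judged by how far the bond changes have come, the transition state is early. As to the form of the path, the forecast that the path would run in one stage holds: the path has a single stage.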